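`C=C[N:2]=[N+:1]=[N-:4].FC(F)(F)C[C:8]#[CH:6]>>C=C[n:2]1[n:1][n:4][cH:6][c:8]1CC(F)(F)F`

`C=C[N:2]=[N+:1]=[N-:4].FC[C:8]#[CH:6]>>C=C[n:2]1[n:1][n:4][cH:6][c:8]1CF`

As drawn, from left to right, either reaction is a 1,3-dipolar cycloaddition of an azide to an alkyne.

Both reactions share one azide, whose three nitrogens run in the order N2, N1, N4, with a vinyl group on N2. That vinyl group passes unchanged from reactant to product. Each alkyne has a terminal carbon, C6, bearing hydrogen, and an internal carbon, C8, bearing a methylene carbon. Two bonds form in both reactions: N2-C8 and N4-C6. As drawn, neither reaction breaks a bond outright. C8-C6, a triple bond in the alkyne, stands in the product as a bond of the new ring, with N1 still between N2 and N4.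

The one change lies on the methylene carbon attached to C8. In the trifluoromethyl member, that carbon bears a trifluoromethyl group; in the fluoro member, it bears a single fluorine atom. The methylene carbon sits next to the reacting atom C8, and the changed group is attached to that methylene carbon, one atom removed from C8.

Each product is a triazole, a five-membered ring of three nitrogens and two carbons. In it, the vinyl group stands on N2, the substituted methylene carbon on the adjacent C8, and hydrogen on C6.

Either member's barrier starts from the separated molecules; all barriers here are electronic energies in the gas phase; the energies at both levels rest on the geometries optimised at B3LYP-D3(BJ)/def2-SVP; two barriers that lie 1.0 kcal/mol or less apart count as too close to call.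

At B3LYP-D3(BJ)/def2-SVP one finds a barrier of 13.9 kcal/mol for the trifluoromethyl member and of 12.7 kcal/mol for the fluoro member, a gap of 1.2 kcal/mol with the fluoro member as the lower.

The barriers at ωB97M-V/def2-TZVP are 20.2 kcal/mol for the trifluoromethyl member and 19.0 kcal/mol for the fluoro member: the fluoro member has the lower one, by 1.2 kcal/mol.

From B3LYP-D3(BJ)/def2-SVP to ωB97M-V/def2-TZVP the trifluoromethyl member's barrier moves by +6.3 kcal/mol and the fluoro member's by +6.3 kcal/mol: taken as the fluoro member's barrier less the trifluoromethyl member's, the gap is -1.2 kcal/mol before the change and after, no move to the tenth.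

Over 420 counted pairs, made of 327 reactions of this class, by size, the median move is 6.0 kcal/mol for a barrier and 0.4 kcal/mol for a gap, and eight gaps of ten move by 0.7 kcal/mol or less; counted over the 226 pairs whose gap is called at B3LYP-D3(BJ)/def2-SVP: the same order at ωB97M-V/def2-TZVP in 192, the other order in 1, too close to call in 33; this pair is one of those counted.

As for a further pair of this class, the gap at B3LYP-D3(BJ)/def2-SVP stands for the gap at ωB97M-V/def2-TZVP, give or take 0.7 kcal/mol in eight cases of ten; the barriers themselves move at least twice as far: 6.0 kcal/mol in the median against 0.4 kcal/mol; the 0.7 kcal/mol comes from the spread of the gaps' moves and holds nothing of the error of either level.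

The gap of this pair moves by 0.0 kcal/mol, which lies within the 0.7 kcal/mol of eight in ten; the order of the two holds, with the fluoro member the lower at B3LYP-D3(BJ)/def2-SVP as at ωB97M-V/def2-TZVP.

How often such an estimate holds was counted on some computed cases of the class; for further cases it may hold less often.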